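Which groups sit on or next to the reacting atoms of `COC(=O)C[N+:4](=[CH2:2])[O-:5].FC(F)(F)[C:3]#[CH:7]>>COC(=O)C[N:4]1[CH2:2][C:3](C(F)(F)F)=[CH:7][O:5]1`? The step drawn here, read from left to right, is a 1,3-dipolar cycloaddition of a nitrone to an alkyne.

What does the nitrone carry? C2 is a methylene end with two hydrogens, joined to N4 by a double bond. N4 bears the formal positive charge and O5 the formal negative charge, and O5 has N4 as its one neighbour. The third substituent on N4 is a methylene carbon that links it to a methyl ester group, so the ester carbonyl carbon stands two bonds from N4.

What sits at each end of the triple bond? C3 carries the trifluoromethyl group, whose carbon bears three fluorines, and C7 carries one hydrogen.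

Which atoms of one molecule meet which atoms of the other? As drawn, the methylene end of the nitrone meets the alkyne carbon with the trifluoromethyl group, and the nitrone oxygen meets the alkyne carbon with the hydrogen. The new bonds are C2-C3 and O5-C7.

What becomes of the bonds already present? C2-N4 drops to a single bond, and C3-C7 drops to a double bond. N4-O5 is drawn as a single bond in both the nitrone and the product.

What is new in the product? The formal charges are gone, and a five-membered ring of N4, C2, C3, C7 and O5 has closed. C2 is now a ring methylene between N4 and C3, C3 and C7 share the ring's double bond with the trifluoromethyl group and the hydrogen in place, O5 links N4 to C7, and N4 keeps its ester-bearing substituent.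

Barriers from the complex of the two partners, in electronic energy, in the gas phase, on geometries optimised at B3LYP-D3(BJ)/def2-SVP. From the separated molecules this step's barrier at B3LYP-D3(BJ)/def2-SVP reads 0.0 kcal/mol; they first bind to a complex 9.1 kcal/mol below them, and from that complex the barriers here are counted. The depth of the complex is no sharp number here: in a double-zeta basis close partners borrow each other's basis functions, and that lowers both the complex and the transition state by a few kcal/mol against the separated molecules.

At B3LYP-D3(BJ)/def2-SVP this step's barrier is 9.1 kcal/mol, at B3LYP-D3(BJ)/def2-TZVP 11.6 kcal/mol: a move by +2.5 kcal/mol. In its class, 230 steps computed alike, the same change comes to +2.1 kcal/mol in the median and to between +1.3 kcal/mol and +2.6 kcal/mol in eight of ten: this step lies inside that span. A next step of this class computed alike: its barrier at B3LYP-D3(BJ)/def2-SVP plus the class's median, give or take 0.8 kcal/mol, is what to expect at B3LYP-D3(BJ)/def2-TZVP: it held in eight of ten or more of these steps. For this step too the sum came within the allowance: 11.2 kcal/mol, 0.4 kcal/mol from its barrier at B3LYP-D3(BJ)/def2-TZVP; taken as it is, the barrier at B3LYP-D3(BJ)/def2-SVP misses that at B3LYP-D3(BJ)/def2-TZVP by 2.5 kcal/mol; this step is one of the 230 steps counted.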